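The bonds at stake in `C[C@H:2]([CH2:1][CH:9]=[CH2:6])[C:7](F)=[CH2:3]>>C/[CH:2]=[C:7](\F)[CH2:3][CH2:6][CH:9]=[CH2:1]` are C6-C3, which forms, and C1-C2, which breaks. Along the chain of the reactant, C6 and C9 share a double bond, C9 is joined to C1, C1 to C2 and C2 to C7, and C7 shares a double bond with C3. C2 carries the methyl group and C7 carries the fluorine atom. In the product, C9-C1 rises to a double bond, C2-C7 rises to a double bond, C6-C9 drops to a single bond and C7-C3 drops to a single bond. As drawn, from left to right, this step is a Cope rearrangement. The atoms C6, C9, C1, C2, C7 and C3 make up the ring of the reacting atoms at the saddle point, and its shape there is a boat. That saddle point and the minima on both sides were optimised at B3LYP-D3(BJ)/def2-SVP in the gas phase, and every other level is a single point on those geometries. How high is the barrier for this step, and what reaction energy goes with it? How far does each number differ from level to level? Here the level is B3LYP-D3(BJ)/def2-SVP in the gas phase, energies are told in electronic energy and a barrier is measured from the reactant at its lowest located minimum, save where something else is named. For this step the calculation finds a 37.7 kcal/mol barrier above the reactant at its lowest located minimum, in electronic energy at B3LYP-D3(BJ)/def2-SVP in the gas phase. The energy balance of the step is a -1.9 kcal/mol reaction energy between the reactant and the product, each at its lowest located minimum, in electronic energy at B3LYP-D3(BJ)/def2-SVP in the gas phase.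

What does the barrier come to when the functional stays and the basis set is exchanged? That question leads to B3LYP-D3(BJ)/6-31G(d). The single point on the same structures yields a 37.5 kcal/mol barrier above the reactant at its lowest located minimum, in electronic energy at B3LYP-D3(BJ)/6-31G(d)//B3LYP-D3(BJ)/def2-SVP in the gas phase. The energy balance of the step is then a -1.9 kcal/mol reaction energy between the reactant and the product, each at its lowest located minimum, in electronic energy at B3LYP-D3(BJ)/6-31G(d)//B3LYP-D3(BJ)/def2-SVP in the gas phase. As for the shift, set against B3LYP-D3(BJ)/def2-SVP, B3LYP-D3(BJ)/6-31G(d)//B3LYP-D3(BJ)/def2-SVP moves the barrier, counted from the reactant at its lowest located minimum, by 0.2 kcal/mol: the two values count as about the same; both barriers are in electronic energy in the gas phase.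

A second functional on that basis set gives the next level, M06-2X/6-31G(d). Here the step has a 43.3 kcal/mol barrier above the reactant at its lowest located minimum, in electronic energy at M06-2X/6-31G(d)//B3LYP-D3(BJ)/def2-SVP in the gas phase. Its energy balance comes out as a -1.0 kcal/mol reaction energy between the reactant and the product, each at its lowest located minimum, in electronic energy at M06-2X/6-31G(d)//B3LYP-D3(BJ)/def2-SVP in the gas phase. For this level, set against B3LYP-D3(BJ)/def2-SVP, M06-2X/6-31G(d)//B3LYP-D3(BJ)/def2-SVP raises the barrier, counted from the reactant at its lowest located minimum, by 5.6 kcal/mol; both barriers are in electronic energy in the gas phase.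

The remaining level pairs a third functional with the basis set of the geometry: ωB97X-D/def2-SVP. The step now has a 45.3 kcal/mol barrier above the reactant at its lowest located minimum, in electronic energy at ωB97X-D/def2-SVP//B3LYP-D3(BJ)/def2-SVP in the gas phase. Its energy balance is a -1.8 kcal/mol reaction energy between the reactant and the product, each at its lowest located minimum, in electronic energy at ωB97X-D/def2-SVP//B3LYP-D3(BJ)/def2-SVP in the gas phase. The shift for this level completes the series: set against B3LYP-D3(BJ)/def2-SVP, ωB97X-D/def2-SVP//B3LYP-D3(BJ)/def2-SVP raises the barrier, counted from the reactant at its lowest located minimum, by 7.6 kcal/mol; both barriers are in electronic energy in the gas phase.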